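How far apart do the two kinds of energy put the barrier of this step, and what margin do I keep on a further step of its class? Start with the drawing, `C[CH:6]=[CH2:4].C=[C:7](C)[CH:9](N)[OH:2]>>N[CH:9]=[O:2].C=[C:7](C)[CH:6](C)[CH3:4]`: C9 carries a hydroxyl group, an amino group and one hydrogen, and next to it stands C7, with a methyl group and a methylene end. In the other molecule, propene, C6 bears a methyl group and one hydrogen, and C4 is the methylene end of the double bond. In this step, as in every member of its class, a carbon-carbon bond forms, a carbon-hydrogen bond forms, a carbon-carbon bond breaks, a hydrogen-oxygen bond breaks, a carbon-oxygen single bond becomes a double bond and a carbon-carbon double bond becomes a single bond; the members are steps that start from two molecules, all from a public data set and recomputed here. The sorting looks at the changing bonds and at which of them share an atom, at nothing beyond in the molecules; the members hold up to 10 non-hydrogen atoms.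

Now to the bonds. The hydroxyl group gives up its hydrogen: O2-H2 breaks and H2-C4 forms, on the methylene end of propene. C6-C4 drops to a single bond. In the same step C9-C7 breaks and C7-C6 forms, joining the two carbon skeletons at C6. C9-O2 rises to a double bond. At the saddle point the reacting atoms O2, H2, C4, C6, C7 and C9 form a ring of six. What is new in the products is this: C9 now stands in formamide, with a double bond to O2 and its amino group, and C6 now bears two methyl groups, one of them C4, along with one hydrogen and C7.

Measured from the separated molecules, the two barriers share one level, B3LYP-D3(BJ)/def2-SVP, which also gave geometries and harmonic frequencies; each gas counts as ideal, 1 atm, 298.15 K; in this class two molecules meet at the saddle point. Zero-point energy, thermal enthalpy and entropy all change on the way up; the first two changes, and minus the temperature times the third, make the electronic barrier a free energy of activation. This step's barrier is 54.0 kcal/mol in electronic energy and 65.1 kcal/mol in free energy: a correction of +11.1 kcal/mol. Taken alone the entropy term amounts to +13.5 kcal/mol; joining two freely moving molecules into one unit at the saddle point trades translation and rotation for vibration. 67 of this class's steps give a median correction of +9.3 kcal/mol; their middle four fifths span +7.6 kcal/mol to +10.8 kcal/mol; the step told here lies over that range. A margin of 1.7 kcal/mol around the electronic barrier plus 9.3 kcal/mol took in at least four in five of these steps: keep it for a further step. Tried on this step: 54.0 kcal/mol and 9.3 kcal/mol add up to 63.3 kcal/mol; the calculation gives 65.1 kcal/mol: 1.8 kcal/mol off, outside the margin. B3LYP-D3(BJ)/def2-SVP puts this step's electronic barrier too low: on the same geometries ωB97M-V/def2-TZVP gives 64.2 kcal/mol.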